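The bonds to be made and broken are read off the step as drawn: `C/[C:7]([N:9]=[N+:3]=[N-:1])=[N:8]\c1ccccc1Cl>>C[c:7]1[n:9][n:3][n:1][n:8]1-c1ccccc1Cl`. N8-N1 forms, and no bond breaks. C7-N9 gains double-bond character, and N8-C7 and N9-N3 each drop to a single bond. The step drawn here, read from left to right, is an azide-tetrazole ring closure.

In the reactant `C/[C:7]([N:9]=[N+:3]=[N-:1])=[N:8]\c1ccccc1Cl`, C7 carries a methyl group and is doubly bonded to N8, which bears the chlorophenyl group. C7 is also singly bonded to N9, the nitrogen through which the azide chain N9, N3, N1 is attached. As drawn, N3 carries a formal positive charge and N1, at the open end of the chain, a formal negative charge. N1 has N3 as its one neighbour, while N8 has C7 and a ring carbon of the chlorophenyl group as its two neighbours.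

The product `C[c:7]1[n:9][n:3][n:1][n:8]1-c1ccccc1Cl` contains a five-membered ring of one carbon and four nitrogen atoms, and it is drawn with no formal charges. This ring runs from C7 through N9, N3, N1 and N8 back to C7. All three nitrogen atoms of the azide chain thus become ring atoms. The methyl group stays on C7 and the chlorophenyl group stays on N8. No atom enters or leaves, so the two structures are isomers.

The drawn structures leave several matters open. How high is the barrier to this ring closure? Where along the path does the transition state lie? In how many stages do the bonds change? How do the two ends of the path compare in energy?

For the energies that answer these questions, the level is B3LYP-D3(BJ)/def2-SVP in the gas phase and the energies are given in electronic energy, unless something else is named; a barrier is counted from the minimum at the reactant end of the path. For the bonds, by bond order is meant the Wiberg bond order in the IAO basis, by charge the IAO charge.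

The separation of N8 and N1 is the distance to watch, as these two atoms are the ends of the new bond. In the calculation, at 25% of the stretch of the path in which the bonds change the electronic energy at B3LYP-D3(BJ)/def2-SVP in the gas phase is 14.3 kcal/mol above the minimum at the reactant end of the path, with N8-N1 at 2.24 Å (bond order 0.26).

Where, then, is the crest of the path? On the computed path, the transition state comes at 33% of the stretch of the path in which the bonds change. Judged by how far the bond changes have come, the transition state is early. The height of this saddle point comes out as a 14.5 kcal/mol barrier in electronic energy above the minimum at the reactant end of the path at B3LYP-D3(BJ)/def2-SVP in the gas phase, beside a 15.3 kcal/mol barrier in electronic energy above the minimum at the reactant end of the path at ωB97M-V/def2-TZVP//B3LYP-D3(BJ)/def2-SVP in the gas phase.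

The question of the stages comes next. Along the path the bonds change in one stage.

The new bond between N8 and N1 remains the one to follow across the rest of the stretch. N8-N1 is half changed at 59% of the stretch of the path in which the bonds change.

The next place to look is the far side of the crest, at the same pair of nitrogen atoms. On the computed path, at 95% of the stretch of the path in which the bonds change the electronic energy at B3LYP-D3(BJ)/def2-SVP in the gas phase is 3.4 kcal/mol below the minimum at the reactant end of the path, with N8-N1 at 1.46 Å (bond order 1.07). The point at 95% of that stretch is not the path's end: its energy stands 6.5 kcal/mol above the minimum at the product end of the path. The step has a -9.9 kcal/mol reaction energy in electronic energy between the minima at the two ends of the path at B3LYP-D3(BJ)/def2-SVP in the gas phase.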